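`CC(C)(C)O/[C:3]([CH:5]=[CH2:11])=[CH:8]/[CH:1]=[CH:2]\[CH3:6]>>CC(C)(C)O[C:3](=[CH:5]/[CH3:11])/[CH:8]=[CH:1]\[CH:2]=[CH2:6]`

`c1cc(/[C:3]([CH:5]=[CH2:11])=[CH:8]/[CH:1]=[CH:2]\[CH3:6])co1>>c1cc([C:3](=[CH:5]/[CH3:11])/[CH:8]=[CH:1]\[CH:2]=[CH2:6])co1`

Read from left to right, both reactions drawn here are of one class: each is a [1,7]-sigmatropic hydrogen shift.

The single change between the two structures is the group on C3: the tert-butoxy member carries a tert-butoxy group there, joined to C3 through its oxygen, and the 3-furyl member carries a 3-furyl group, joined to C3 through a ring carbon. All else in the two reactants is drawn alike. Each molecule is an open chain of seven carbons, running C11, C5, C3, C8, C1, C2, C6, with double bonds at C5-C11, C8-C3 and C2-C1 and a methyl end at C6. In both reactions, H6 leaves C6 and arrives at C11, the other end of the chain: H6-C11 forms and H6-C6 breaks. The double bonds shift along the chain: C6-C2, C1-C8 and C3-C5 each rise to a double bond, and C5-C11, C8-C3 and C2-C1 each drop to a single bond. The group stands on neither carbon that exchanges H6. C3 lies two bonds from C11 and four from C6, and both of its chain bonds change order. The products are again open chains of seven carbons with three double bonds: C6 is now a methylene end, C11 a methyl end, and the group remains on C3, now doubly bonded to C5.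

Either member's barrier starts from the reactant at its lowest located minimum; which barrier is the lower is said only for gaps over 1.0 kcal/mol; every barrier below is an electronic energy in the gas phase; each structure is the one optimised at B3LYP-D3(BJ)/def2-SVP, whatever the level of its energy.

The tert-butoxy member comes to a barrier of 22.9 kcal/mol at B3LYP-D3(BJ)/def2-SVP, the 3-furyl member to one of 21.8 kcal/mol; between the two lies a gap of 1.1 kcal/mol, the 3-furyl member being the lower.

At ωB97M-V/def2-TZVP one finds a barrier of 28.4 kcal/mol for the tert-butoxy member and of 27.9 kcal/mol for the 3-furyl member; with 0.5 kcal/mol between the two, the barriers are too close to call.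

Going from B3LYP-D3(BJ)/def2-SVP to ωB97M-V/def2-TZVP, the barrier of the tert-butoxy member moves by +5.5 kcal/mol, that of the 3-furyl member by +6.1 kcal/mol; with its sign, as the 3-furyl member's barrier less the tert-butoxy member's, the gap reads -1.1 kcal/mol and then -0.5 kcal/mol: a move of 0.6 kcal/mol.

Taking the counted pairs of the class together, 164 pairs of 66 reactions, a single barrier moves by a median of 6.2 kcal/mol, the gap of a pair by a median of 0.5 kcal/mol, signs left aside; eight of ten gaps keep within 0.8 kcal/mol; 102 of the pairs have a gap that is called at B3LYP-D3(BJ)/def2-SVP: at ωB97M-V/def2-TZVP the order is kept in 79 of these, turned round in none and too close to call in 23; this pair is among those counted.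

Where a further pair of the class comes in, carry the gap over from B3LYP-D3(BJ)/def2-SVP to ωB97M-V/def2-TZVP unchanged and allow 0.8 kcal/mol, which covers eight cases of ten; against a gap's 0.5 kcal/mol, a barrier's own median move is 6.2 kcal/mol: twice as much or more; none of these numbers says how accurate either level is.

For this pair the gap's move is 0.6 kcal/mol: within the 0.8 kcal/mol of eight in ten; the order of the two is called at B3LYP-D3(BJ)/def2-SVP and too close to call at ωB97M-V/def2-TZVP.

How often such an estimate holds was counted on some computed cases of the class; for further cases it may hold less often.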